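Student: How high is the barrier of this step, and how much does the number change from one level of theory to another?

Tutor: Start with the bonds to make and to break, read off `C[C:1](C)=[NH:6].C/[N:7]=[CH:9]/[NH2:5]>>[H]/[N:5]=[CH:9]/[N:7](C)[NH:6][CH:1](C)C`: H5-C1 and N7-N6 form, and N5-H5 breaks. Take the atoms one at a time. The hydrogen H5 leaves N5 and ends up on C1, the carbon that carries the two methyl groups. N6, the nitrogen on that same carbon, forms its new bond to N7, the nitrogen that bears a methyl group. Three further bonds keep their atoms and change their order: C1-N6 drops to a single bond, C9-N7 drops to a single bond, and N5-C9 rises to a double bond. All of this belongs to the same step, and at the saddle point the reacting atoms form a ring of six atoms.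

That saddle point and the minima on both sides of it were optimised at B3LYP-D3(BJ)/def2-SVP in the gas phase. The other two levels, B3LYP/def2-SVP and M06-2X/def2-TZVP, are single points on those same geometries. Your question therefore splits in two. What does each change of level do to the barrier? And how high is the barrier at each level?

For the energies from here on, the level is B3LYP-D3(BJ)/def2-SVP in the gas phase and the energies are given in electronic energy, unless something else is named; a barrier is counted from the separated molecules. Take first the level that shares its basis set with the geometry's own level: in electronic energy in the gas phase, the change from B3LYP-D3(BJ)/def2-SVP to B3LYP/def2-SVP//B3LYP-D3(BJ)/def2-SVP raises the barrier, counted from the separated molecules, by 6.1 kcal/mol. Next comes the level with another functional and another basis set: in electronic energy in the gas phase, the change from B3LYP-D3(BJ)/def2-SVP to M06-2X/def2-TZVP//B3LYP-D3(BJ)/def2-SVP raises the barrier, counted from the separated molecules, by 10.0 kcal/mol.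

As for the height you asked about, on the geometries optimised at B3LYP-D3(BJ)/def2-SVP, the saddle point's and those of the minima on both sides, the barrier in electronic energy above the separated molecules in the gas phase comes to 50.0 kcal/mol at B3LYP-D3(BJ)/def2-SVP, 56.0 kcal/mol at B3LYP/def2-SVP and 60.0 kcal/mol at M06-2X/def2-TZVP.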